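Bonds to make and break, reading `CC(=O)O/[CH:7]=[CH:1]/[CH:8]=[CH:6]/C.C/[CH:5]=[CH:3]/[N+](=O)[O-]>>CC(=O)O[C@H:7]1[CH:1]=[CH:8][C@@H:6](C)[C@@H:3]([N+](=O)[O-])[C@@H:5]1C`: C6-C3 and C7-C5 form, and no pair of atoms comes apart. As drawn, from left to right, this step is a Diels-Alder reaction.

Diene side: `C/[CH:6]=[CH:8]/[CH:1]=[CH:7]/OC(C)=O` is an open chain of five carbons. Its four reacting carbons run C7, C1, C8, C6, with double bonds at C1-C7 and C6-C8 and the single bond C8-C1 between them; both double bonds are drawn trans. C7 carries the oxygen of an acetoxy group and one hydrogen. C6 carries a methyl group and one hydrogen.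

Dienophile side: `C/[CH:5]=[CH:3]/[N+](=O)[O-]` is a chain of three carbons with its double bond at C3-C5, also drawn trans. C3 carries the nitro group through its nitrogen, plus one hydrogen. C5 carries a methyl group and one hydrogen.

The pairing as drawn: C6, with its methyl group, joins C3, with its nitro group, and C7, with its acetoxy group, joins C5, with its methyl group.

Product side: `CC(=O)O[C@H:7]1[CH:1]=[CH:8][C@@H:6](C)[C@@H:3]([N+](=O)[O-])[C@@H:5]1C` is one molecule, a substituted cyclohexene, and its six-membered ring runs C7, C1, C8, C6, C3, C5 and back to C7. C1-C7, C6-C8 and C3-C5 each drop to a single bond. C8-C1 rises to a double bond. C1 and C8 carry one hydrogen each. The four remaining ring carbons sit in an unbroken run, C6, C3, C5, C7, each bearing one substituent and one hydrogen, and each is a stereocentre with its configuration drawn.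

Both levels are run on one set of geometries, from B3LYP-D3(BJ)/def2-SVP; reaction energies are differences between the separate, relaxed molecules of the two sides; electronic energies in the gas phase are used throughout. From M06-2X/def2-TZVP to ωB97M-V/def2-TZVP this step's reaction energy goes from -41.6 kcal/mol to -45.1 kcal/mol; that is a shift of -3.5 kcal/mol. In this class, with 4,069 steps counted, shifts run from -4.1 kcal/mol to -1.8 kcal/mol in eight cases of ten, with a median of -2.7 kcal/mol; this step is among those counted and lies inside that span. With a further step of this class in hand, the reaction energy at ωB97M-V/def2-TZVP is estimated as the one at M06-2X/def2-TZVP less 2.7 kcal/mol, allowing 1.4 kcal/mol, that span's farthest reach from its median; it is the shift's spread that the margin measures: how near either level comes to the true value is another matter. Worked on this step, -41.6 kcal/mol less 2.7 kcal/mol makes -44.3 kcal/mol; the value computed at ωB97M-V/def2-TZVP is -45.1 kcal/mol; 0.8 kcal/mol apart, inside the margin.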